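`[CH:3]#[N+:9][NH-:4].CC(=O)c1ccc([C:2]#[CH:7])cc1`

Five atoms make up the ring in which the bonds change: C3, N9 and N4 on one partner, C2 and C7 on the other. The reaction as drawn is `[CH:3]#[N+:9][NH-:4].CC(=O)c1ccc([C:2]#[CH:7])cc1>>CC(=O)c1ccc(-[c:2]2[cH:3][n:9][nH:4][cH:7]2)cc1`. As drawn, from left to right, this step is a 1,3-dipolar cycloaddition of a nitrile imine to an alkyne.

Take the partners one at a time. In `[CH:3]#[N+:9][NH-:4]` the chain of atoms runs C3, N9, N4. C3 is a carbon with one hydrogen, joined to N9 by a triple bond. N9 carries the formal plus charge and no hydrogen. N4 carries one hydrogen and the formal minus charge. In `CC(=O)c1ccc([C:2]#[CH:7])cc1` the triple bond is C2-C7. C7 has one hydrogen on it. C2 is joined to a benzene ring, and that ring has an acetyl group at the opposite corner.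

Which bonds must change can be read off the drawing of `CC(=O)c1ccc(-[c:2]2[cH:3][n:9][nH:4][cH:7]2)cc1`. Two bonds form, C3-C2 and N4-C7. Going round the new ring, the atoms are C2, C3, N9, N4, C7 and back to C2. N9 still sits between C3 and N4. C3, C7 and N4 each keep their hydrogen. C3-N9 and C2-C7, drawn triple on the left, now sit inside the ring. The acetyl group and the benzene ring lie outside the ring of five atoms.

Now to the calculation. What follows is electronic energy at B3LYP-D3(BJ)/def2-SVP in the gas phase, with each barrier counted from the complex of the two partners, wherever nothing else is named. The bond orders are of Wiberg's kind, in the IAO basis.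

Where on the path does the transition state lie? The transition state comes at 22% of the stretch of the path in which the bonds change. How far have the bond changes come there? Judged by how far the bond changes have come at the transition state, 17% on average (under 40% early, over 60% late), the transition state is early; the per cent of the stretch says where it lies on the way, which is another measure. What do C3-C2 and N4-C7 look like at that point? The point at 22% of the stretch of the path in which the bonds change has an electronic energy at B3LYP-D3(BJ)/def2-SVP in the gas phase of 11.8 kcal/mol above the complex of the two partners, with 2.38 Å for C3-C2 (bond order 0.21), 2.29 Å for N4-C7 (0.25). How high is the climb? The calculation finds an 11.8 kcal/mol barrier at B3LYP-D3(BJ)/def2-SVP in the gas phase, in electronic energy, above the complex of the two partners, and beside it stands a 12.6 kcal/mol barrier at ωB97M-V/def2-TZVP//B3LYP-D3(BJ)/def2-SVP in the gas phase, in electronic energy, above the complex of the two partners. The path runs in one stage.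

Now look at C3-C2 and N4-C7 once again. The point at 98% of the stretch of the path in which the bonds change has an electronic energy at B3LYP-D3(BJ)/def2-SVP in the gas phase of 88.1 kcal/mol below the complex of the two partners, with 1.48 Å for C3-C2 (bond order 1.22), 1.44 Å for N4-C7 (1.20). At 98% of that stretch the path is not yet at its end: the energy there lies 16.7 kcal/mol above the minimum at the product end of the path. The step comes to a reaction energy of -104.8 kcal/mol at B3LYP-D3(BJ)/def2-SVP in the gas phase, in electronic energy, between the minima at the two ends of the path.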